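`CN1[CH2:3][C:6](c2ccc([N+](=O)[O-])cc2)=[C:5](C)[CH2:8]1`

Three bonds to watch, H3-C3, C8-H8 and H3-H8, stand in this reaction: `CN1[CH2:3][C:6](c2ccc([N+](=O)[O-])cc2)=[C:5](C)[CH2:8]1>>Cn1[cH:3][c:6](-c2ccc([N+](=O)[O-])cc2)[c:5](C)[cH:8]1.[H][H]`. The step drawn here, read from left to right, is a loss of dihydrogen from a five-membered ring (a 1,4-elimination across the ring).

What do you have on the left? One molecule, built on a five-membered ring of four carbons and one nitrogen. Start at the nitrogen, which carries a methyl group, and walk round the ring: C3, C6, C5, C8, and back to the nitrogen. C3 and C8 are methylene carbons, and each is joined directly to the nitrogen, one on either side of it. Each of them bears two hydrogens: H3 is one of the pair on C3, and H8 is one of the pair on C8. Between them lie C6 and C5, which share the one double bond of the ring as drawn. C6 bears a para-nitrophenyl group, and C5 bears a methyl group.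

Which bonds have to change? H3-C3 breaks and C8-H8 breaks, one hydrogen leaving each methylene carbon. You will see that these two hydrogens do not leave separately: H3-H8 forms, and they depart as one molecule. What about the ring itself? It stays closed, with the same five atoms. C3-C6 rises to a double bond, C5-C8 rises to a double bond, and C6-C5 drops to a single bond.

And what is new on the right? A pyrrole ring with two carbon-carbon double bonds, in which C3 and C8 each bear a single hydrogen.

In this class one molecule passes through the saddle point; level, geometries and harmonic frequencies: B3LYP-D3(BJ)/def2-SVP, gas phase; both barriers count from the reactant at its lowest located minimum. Zero-point energy is what a molecule's vibrations keep at absolute zero; a barrier takes in its change from starting point to saddle point. The barrier goes from 45.3 kcal/mol in electronic energy to 40.7 kcal/mol with zero-point energy: by -4.6 kcal/mol. In the 159 reactions counted for this class the median correction is -4.6 kcal/mol, four in five from -5.1 kcal/mol to -4.5 kcal/mol. Taking 4.6 kcal/mol off the electronic barrier of each of these reactions gave the one with zero-point energy to within 0.5 kcal/mol in at least four cases in five: the margin to keep. Here: 40.7 kcal/mol with the median correction, 40.7 kcal/mol by the calculation: 0.0 kcal/mol apart, inside the margin.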